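The reactant `[O:1]=[C:9]1C[CH:7]=[CH:3][CH2:6][NH:8]1` is a six-membered ring. In it the carbonyl carbon C9 carries the oxygen O1 and is bonded to the nitrogen N8, which bears one hydrogen. N8 is joined to the methylene carbon C6, C6 to the alkene carbon C3, and C3 by a double bond to C7. One further methylene group links C7 back to C9.

What must happen to reach `[H]/[N:8]=[C:9]1/C[C@@H:7]([CH:3]=[CH2:6])[O:1]1`? O1-C7 forms and C6-N8 breaks. As drawn, C7-C3 drops to a single bond, C3-C6 rises to a double bond, C9-N8 rises to a double bond and O1-C9 drops to a single bond. The product keeps the ring methylene group between C9 and C7, and C7 now carries a vinyl group made of C3 and C6. The reacting atoms form a ring of six atoms at the transition state.

What would one expect from the structures alone? The forecaster reasoned that the product should lie above the reactant in energy, so that the transition state would be late. The forecaster thought that a shift of this kind would already be costly, and that the unfavourable energy balance and the awkward array built across the existing ring should add to the barrier. The forecaster argued that cleavage of the allylic carbon-nitrogen bond would be helped by charge spread over O1, C9 and N8. It reasoned that the new bond from oxygen would demand pyramidalisation at an unactivated alkene carbon, so the breaking bond should change ahead of the forming one. No intermediate was expected, only one passage over a single transition state.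

Two conventions are needed for walking the path. For the energies, unless something else is named, an energy here is an electronic energy at B3LYP-D3(BJ)/def2-SVP in the gas phase, and a barrier is counted from the minimum at the reactant end of the path. For the bonds, bond orders are Wiberg bond orders in the IAO basis and charges are IAO charges.

Where do the two sigma bonds stand around the middle of the stretch? The thing to look at is the gap between C6 and N8 beside the gap between O1 and C7: 49% into the stretch of the path in which the bonds change, the electronic energy at B3LYP-D3(BJ)/def2-SVP in the gas phase stands at 76.8 kcal/mol above the minimum at the reactant end of the path; O1-C7 is 2.51 Å long (bond order 0.14), C6-N8 is 2.65 Å long (0.28).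

How high is the top? The calculation finds a barrier of 78.5 kcal/mol in electronic energy above the minimum at the reactant end of the path at B3LYP-D3(BJ)/def2-SVP in the gas phase. The second level yields a barrier of 81.6 kcal/mol in electronic energy above the minimum at the reactant end of the path at ωB97M-V/def2-TZVP//B3LYP-D3(BJ)/def2-SVP in the gas phase. On the height, the blind forecast of 42.0 kcal/mol for the barrier in electronic energy above the minimum at the reactant end of the path at B3LYP-D3(BJ)/def2-SVP in the gas phase lies 36.5 kcal/mol under the calculated value.

Where on the path does the top sit? The transition state lies at 62% of the stretch of the path in which the bonds change. As to its position, the blind forecast that the transition state would be late does not hold: judged by how far the bond changes have come, the transition state is central.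

Beyond the top, the contact to watch is that of the oxygen with C7: 74% into the stretch of the path in which the bonds change, the electronic energy at B3LYP-D3(BJ)/def2-SVP in the gas phase stands at 76.1 kcal/mol above the minimum at the reactant end of the path; O1-C7 is 2.10 Å long (bond order 0.44), C6-N8 is 2.94 Å long (0.08).

Which of the two bonds changes ahead of the other? The blind forecast that C6-N8 would change before O1-C7 along the path holds: along the path O1-C7 lags behind C6-N8.

Does the path pause anywhere between its ends? Regarding its shape, the forecast that the path would run in one stage holds: the path runs in one stage.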